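Here is the step on the board today, and keep your eyes on the labels: `C[C@H:8]1[C:3](=[O:9])[CH2:7][CH:5]=[C:4]1c1cc(F)cc(F)c1>>C/[CH:8]=[C:4](/c1cc(F)cc(F)c1)[CH:5]=[CH2:7].[C-:3]#[O+:9]`.

The forecaster thought of one single event: C3 would leave as carbon monoxide while both of its ring bonds would break at once.

As drawn, from left to right, this step is a cheletropic loss of carbon monoxide from a cyclic ketone to a diene.

You can check the drawing for yourself. The ring has five atoms: C8, C3, C7, C5 and C4. C3 carries the carbonyl oxygen O9 and is bonded to C8 and C7. C8 carries a methyl group, and C4 carries a phenyl ring with two fluorines. C8-C3 and C7-C3 break. C8-C4 rises to a double bond, C5-C7 rises to a double bond, and C4-C5 drops to a single bond.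

What should all that cost? The forecaster reasoned that two strong bonds to carbon would be lost at once. It thought that the payback from the diene and the carbon monoxide triple bond would arrive only late along the path. It concluded that this would be a difficult thermal process. Would the groups on the ring help? The forecaster expected slight help from the aryl group. It expected the difluorophenyl group on C4 to conjugate with the emerging diene and to spread the character building at the ring ends, but it was mistaken about C8: the group sits on the middle carbon of that end's allyl unit and can spread only the character building at C7. The forecaster argued that the methyl group on C8 would make that end better able to carry developing charge or radical character. From its mistaken premise about the aryl group, it reasoned that both effects would favour the breaking of C8-C3. The transition state should then be unsymmetrical, with C8-C3 stretched further than C7-C3. And where on the path should the saddle point sit? The forecaster reasoned that both bonds would have to lengthen well past a normal single bond before the new double bonds took shape. It also assumed that the step would be uphill in electronic energy. It concluded that the transition state should be central, with considerable diene character already present.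

Now let us turn to the calculation. At the top of the path it locates a saddle point with a single imaginary frequency of 502i cm-1. The path has a single stage.

Start with C8-C3, the bond from C3 to the carbon with the methyl group. The calculation takes it from a C8-C3 distance of 1.54 Å at the reactant end of the path to a C8-C3 distance of 2.00 Å at the transition state. The forecast of 2.25 Å for C8-C3 was 0.25 Å too long.

Now cross to the methylene side of the carbonyl. The optimised structures give a C7-C3 distance of 1.53 Å at the reactant end of the path and a C7-C3 distance of 2.29 Å at the transition state. The forecast of 2.05 Å for C7-C3 was 0.24 Å too short. Put the two side by side. C7-C3 at the transition state, 2.29 Å, is longer than C8-C3, 2.00 Å.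

What does the motion over the saddle point look like? C8-C3 makes up 68% of the stretching of the two breaking bonds in the imaginary mode, and C7-C3 makes up 32% of the stretching of the two breaking bonds in the imaginary mode.

For the electrons we turn to bond orders and charges: the bond orders are of Wiberg's kind, in the IAO basis and the charges are IAO charges, at B3LYP-D3(BJ)/def2-SVP. For the two bonds that break, the calculation has a bond order of 0.46 for C8-C3 at the transition state and a bond order of 0.32 for C7-C3. The bond order of C7-C3 at the transition state, 0.32, is smaller than that of C8-C3, 0.46. What of the bonds that stay in the carbon skeleton? You find a bond order of 1.31 for C8-C4 at the transition state, a bond order of 1.50 for C5-C7 and a bond order of 1.36 for C4-C5. The carbonyl shows a bond order of 2.25 for C3-O9. Look also at the carbon that leaves: the path runs from C3 with a charge of 0.39 e at the reactant end of the path to C3 with a charge of 0.20 e at the transition state.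

How far have the breaking bonds come? C8-C3 stands at 52% of its change in bond order, and C7-C3 stands at 67% of its change in bond order. On average the two breaking bonds stand at 60% of their change in bond order, with a synchronicity of 0.87 at the transition state. At the transition state, C7-C3 is further along than C8-C3.

Where, then, is the saddle point on the path? The blind forecast that the transition state would be central holds: the saddle point is central.

Now the energies. Barriers are counted from the reactant at its lowest located minimum; unless something else is named they are given in electronic energy, in the gas phase, at ωB97M-V/def2-TZVP//B3LYP-D3(BJ)/def2-SVP. For the step as a whole, the calculation arrives at a reaction energy in electronic energy between the separate, relaxed molecules of the two sides at ωB97M-V/def2-TZVP//B3LYP-D3(BJ)/def2-SVP in the gas phase that comes to 26.4 kcal/mol.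

And how high is the pass? The calculation yields a barrier of 59.6 kcal/mol in electronic energy above the reactant at its lowest located minimum at ωB97M-V/def2-TZVP//B3LYP-D3(BJ)/def2-SVP in the gas phase. The blind forecast of 45.0 kcal/mol for the barrier in electronic energy above the reactant at its lowest located minimum at ωB97M-V/def2-TZVP//B3LYP-D3(BJ)/def2-SVP in the gas phase was 14.6 kcal/mol too low.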